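To the forecaster, the two structures suggested a transfer of groups around one cycle of six atoms, with the alkene as the receiving partner. The starting materials are `[H]/N=[C:8]1\C(N)[N:2]1[NH2:7]` and `[CH2:1]=[CH2:4]`, and the product is `[H]/N=[C:8](/[CH2:4][CH3:1])C(N)/[N:2]=[N:7]/[H]`. As for the names used below, partner A is `[H]/N=[C:8]1\C(N)[N:2]1[NH2:7]`, which bears N2, N7, C8 and H7, and partner B is `[CH2:1]=[CH2:4]`, which bears C1 and C4. The drawn structures fix what has to happen. C4-C8 forms between an alkene carbon and the ring carbon that carries the exocyclic imine group. C8-N2 breaks, which opens the three-membered ring. N7-H7 breaks at the amino group attached to the ring nitrogen, and C1-H7 forms at the other alkene carbon. N2-N7 rises to a double bond, and C4-C1 drops to a single bond.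

The forecaster reasoned that the alkene would be a poor receiver of the hydrogen. It reasoned further that moving a hydrogen from nitrogen to carbon should cost energy. The forecaster argued that the opening of the small ring should bring the barrier below that of an ordinary reaction of this type. The forecaster judged the step to be strongly energy-releasing, so it expected a transition state close to the reactants. The forming carbon-carbon bond was therefore expected to be still long there. The moving hydrogen was expected to sit closer to nitrogen than to carbon, and the new bond from carbon to hydrogen should accordingly be far from its final length.

The calculation locates a saddle point in which the reacting atoms form a ring of six, with a single imaginary frequency of 611i cm-1. Its geometry has lengths of 1.77 Å for C1-H7 and 2.00 Å for C4-C8 and 1.07 Å for N7-H7 and 1.80 Å for C8-N2 at the transition state. For reference, the ring bond starts from a C8-N2 distance of 1.36 Å at the reactant end of the path, and the bond to hydrogen from an N7-H7 distance of 1.02 Å. The new bonds end at a C4-C8 distance of 1.51 Å at the product end of the path and a C1-H7 distance of 1.10 Å.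

How far each bond has come is a matter of bond orders; charges are IAO charges and bond orders are Wiberg bond orders in the IAO basis, at B3LYP-D3(BJ)/def2-SVP. On the heavy-atom side, C4-C8 has made 47% of its change in bond order at the transition state, and C8-N2 has made 54% of its change in bond order. On the hydrogen side, C1-H7 has made 13% of its change in bond order, and N7-H7 has made 15% of its change in bond order. As an overall figure, on average the four forming and breaking bonds stand at 32% of their change in bond order. Regarding the sequence, along the path C8-N2 changes before N7-H7, and the path has a single stage. The exchange of charge between the molecules is as follows: partner A has given up 0.03 e of charge at the transition state.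

The question of height comes next, and a convention is needed: what follows is electronic energy at M06-2X/def2-TZVP on geometries from B3LYP-D3(BJ)/def2-SVP in the gas phase wherever nothing else is named, with each barrier counted from the complex of the two partners. The calculation gives a 52.1 kcal/mol barrier in electronic energy above the complex of the two partners at M06-2X/def2-TZVP//B3LYP-D3(BJ)/def2-SVP in the gas phase. For the whole step it gives a reaction energy of -43.1 kcal/mol in electronic energy between the minima at the two ends of the path at M06-2X/def2-TZVP//B3LYP-D3(BJ)/def2-SVP in the gas phase. What it costs to bring each molecule into its shape at the saddle point can be asked separately, and the electronic distortion energy of partner B at B3LYP-D3(BJ)/def2-SVP in the gas phase, 9.8 kcal/mol, is smaller than that of partner A, 44.9 kcal/mol. Against these costs the calculation sets an electronic interaction energy of -15.9 kcal/mol between the two distorted partners at the transition state at B3LYP-D3(BJ)/def2-SVP in the gas phase.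

The verdicts can now be taken item by item. On the barrier: the blind forecast of 27.0 kcal/mol for the barrier in electronic energy above the complex of the two partners at M06-2X/def2-TZVP//B3LYP-D3(BJ)/def2-SVP in the gas phase came out 25.1 kcal/mol too low. On the position of the saddle point along the path: the blind forecast that the transition state would be early holds: this is an early transition state. On the bond from carbon to hydrogen: the blind forecast of 1.55 Å for C1-H7 at the transition state came out 0.22 Å too short. On the carbon-carbon bond: the forecast of 2.20 Å for C4-C8 came out 0.20 Å too long.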